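The bonds to find in `COC(=O)C[C:6]#[N+:3][S-:1].c1coc([CH:2]=[CH2:5])c1>>COC(=O)C[C:6]1=[N:3][S:1][C@H:2](c2ccco2)[CH2:5]1` are C6-C5 and S1-C2, and both of them form. C5-C2, the double bond of the vinyl group, drops to a single bond. C6-N3 is drawn triple on the left and double on the right. In the left-hand molecule N3 carries a formal positive charge and S1 a formal negative one, and both charges are gone in the drawn product. C6 holds the methylene group that leads on to the methyl ester, C2 holds the furan ring, and C5 is the bare methylene end of the alkene. The product has a five-membered ring, with the furan ring and the ester side chain both still in place.

The step drawn here, read from left to right, is a 1,3-dipolar cycloaddition of a nitrile sulfide to an alkene.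

Before I plan anything around this step, I want a figure for the climb to the saddle point. That is where it gets awkward, because one saddle point can be quoted as several numbers, all of them correct. How high is the climb in bare electronic energy? What becomes of that figure once vibrations, heat and the standard state come in?

Start with the convention: the level is ωB97M-V/def2-TZVP//B3LYP-D3(BJ)/def2-SVP in the gas phase and the energies are given in electronic energy, unless something else is named; a barrier is counted from the separated molecules. The starting figure for these two partners is a barrier in electronic energy above the separated molecules at ωB97M-V/def2-TZVP//B3LYP-D3(BJ)/def2-SVP in the gas phase that comes to 7.5 kcal/mol.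

Zero-point energy is the first correction on the list. With it, the step shows a barrier in electronic energy with zero-point energy above the separated molecules at ωB97M-V/def2-TZVP//B3LYP-D3(BJ)/def2-SVP in the gas phase that comes to 8.7 kcal/mol. Going from electronic energy to electronic energy with zero-point energy at B3LYP-D3(BJ)/def2-SVP in the gas phase raises the barrier, counted from the separated molecules, by 1.2 kcal/mol.

The enthalpy of activation is the heat that has to go in, at constant pressure, to bring the separated molecules up to the saddle point. For this step the calculation has a barrier in enthalpy above the separated molecules at ωB97M-V/def2-TZVP//B3LYP-D3(BJ)/def2-SVP in the gas phase that comes to 8.3 kcal/mol. Going from electronic energy to enthalpy at B3LYP-D3(BJ)/def2-SVP in the gas phase moves the barrier, counted from the separated molecules, by 0.8 kcal/mol, which counts as about the same.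

Now for free energy, the figure many chemists reach for. Here the step stands at a barrier in free energy (harmonic, 1 atm) above the separated molecules at ωB97M-V/def2-TZVP//B3LYP-D3(BJ)/def2-SVP in the gas phase that comes to 21.6 kcal/mol. Going from electronic energy to free energy (harmonic, 1 atm) at B3LYP-D3(BJ)/def2-SVP in the gas phase raises the barrier, counted from the separated molecules, by 14.2 kcal/mol.

The treatment of the low modes is the next choice to make. Handled the other way, the step comes out with a barrier in free energy (low modes after Grimme, 1 atm) above the separated molecules at ωB97M-V/def2-TZVP//B3LYP-D3(BJ)/def2-SVP in the gas phase that comes to 22.7 kcal/mol.

That leaves the standard state. With the harmonic treatment, the calculation has a barrier in free energy (harmonic, 1 M) above the separated molecules at ωB97M-V/def2-TZVP//B3LYP-D3(BJ)/def2-SVP in the gas phase that comes to 19.7 kcal/mol. With the low modes treated as before, the step shows a barrier in free energy (low modes after Grimme, 1 M) above the separated molecules at ωB97M-V/def2-TZVP//B3LYP-D3(BJ)/def2-SVP in the gas phase that comes to 20.8 kcal/mol.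

Where does the step lead once the ring has closed?

The step has a -35.7 kcal/mol reaction energy in electronic energy between the minima at the two ends of the path at B3LYP-D3(BJ)/def2-SVP in the gas phase.

It also has a -45.1 kcal/mol reaction energy in electronic energy between the minima at the two ends of the path at ωB97M-V/def2-TZVP//B3LYP-D3(BJ)/def2-SVP in the gas phase.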